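`Cl[C:1]#[N+:7][O-:6].COC(=O)[C:4]#[C:2]C(F)(F)F`

Which bonds have to be made and which broken here: what happens at C1-C4 and O6-C2, and what at C1-N7 and C4-C2? Start from the reaction as drawn, with the reacting atoms labelled: `Cl[C:1]#[N+:7][O-:6].COC(=O)[C:4]#[C:2]C(F)(F)F>>COC(=O)[c:4]1[c:1](Cl)[n:7][o:6][c:2]1C(F)(F)F`. The step drawn here, read from left to right, is a 1,3-dipolar cycloaddition of a nitrile oxide to an alkyne.

Take the two molecules in turn. The nitrile oxide is `[O-:6][N+:7]#[C:1]Cl`. Its chain runs from chlorine through C1 to N7 and on to O6. You see a triple bond, C1-N7, and you see formal charges: plus on N7, minus on O6. The alkyne is `COC(=O)[C:4]#[C:2]C(F)(F)F`, and its triple bond is C4-C2. What sits at each end? C4 carries a methyl ester group, attached through the carbonyl carbon of the ester, and C2 carries a trifluoromethyl group. The two ends of this alkyne differ, so you have to read the pairing off the labels.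

How do the ends meet? C1, the chlorine-bearing end of the nitrile oxide, forms a new bond to C4, the ester-bearing end of the alkyne. O6, the other end of the nitrile oxide, forms a new bond to C2, the carbon with the trifluoromethyl group. That makes two bonds formed, and no bond drawn in the reactants is broken outright. C1-N7 and C4-C2 are triple bonds on the left of the arrow; on the right, both are bonds of a ring.

What is new in the product? A five-membered isoxazole ring, running C1, N7, O6, C2, C4 and back to C1. Its three carbons bear the chlorine, the ester group and the trifluoromethyl group, and the formal charges are gone.

Counted from the separated molecules; in this class two molecules meet at the saddle point; all at B3LYP-D3(BJ)/def2-SVP, geometries and harmonic frequencies too, as ideal gases at 298.15 K and 1 atm each. From electronic to Gibbs free energy a barrier adds three changes: zero-point energy, thermal enthalpy, and entropy times minus the temperature. 3.1 kcal/mol in electronic energy, 18.5 kcal/mol in free energy: a correction of +15.4 kcal/mol. The entropy term alone comes to +15.6 kcal/mol: at the saddle point two molecules move as one unit, and free motion has turned into vibration. In the 118 reactions counted for this class the median correction is +13.4 kcal/mol, four in five from +11.8 kcal/mol to +15.2 kcal/mol; here it lies over that range. For a further reaction of the class: its electronic barrier plus 13.4 kcal/mol, margin 1.8 kcal/mol: enough in at least four of five counted reactions. This reaction's own sum, 16.5 kcal/mol, misses the computed 18.5 kcal/mol by 2.0 kcal/mol: outside the margin.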